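We begin with what the forecaster could see: the structures, the bonds that change, the level and the medium. What it could not see is any number from the calculation. So let us put the same thing on the board: `N/[CH:9]=[N:2]\[CH:5]=[CH:1]/O>>N[CH:9]1[N:2]=[CH:5][CH:1]1O`. Read from the left, the chain starts at an amino group on C9. C9 is double-bonded to N2, N2 is single-bonded to C5, C5 is double-bonded to C1, and C1 carries a hydroxy group. On the right, C1 and C9 are joined, which closes a four-membered ring of C9, N2, C5 and C1, and the one double bond in that ring runs between N2 and C5. The amino group stays on C9 and the hydroxy group stays on C1. So C1-C9 forms, C1-C5 drops to a single bond, C5-N2 rises to a double bond and C9-N2 drops to a single bond. Nothing breaks.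

Now let us follow the forecaster's thinking from those drawings. The forecaster judged this to be an electrocyclic closure of a four-atom conjugated chain. The forecaster reasoned that the closure would be strongly uphill, since conjugation would be lost and a small ring gained. It expected closing to be the disfavoured direction compared with the reverse opening. The forecaster concluded that the transition state should resemble the product and lie late on the path. At that point C1-C9 should be shortened from its open-chain separation but still far from a normal single bond. The forecaster argued that the amino group on C9 and the hydroxy group on C1 would ease the closure a little. It also reasoned that both groups would stabilise the open reactant, and it expected only a small net lowering of the barrier. The forecaster concluded with one figure for the barrier, a late transition state and one length for the forming bond.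

With that on the board, we turn to the calculation and take one item at a time. Before we write any energy down, we fix the convention: what follows is electronic energy at ωB97M-V/def2-TZVP on geometries from B3LYP-D3(BJ)/def2-SVP in the gas phase wherever nothing else is named, with each barrier counted from the minimum at the reactant end of the path. How high is the climb? For the climb itself, on the geometries optimised at B3LYP-D3(BJ)/def2-SVP, the saddle point's and those of the minima on both sides, the barrier in electronic energy above the minimum at the reactant end of the path in the gas phase comes to 75.6 kcal/mol at B3LYP-D3(BJ)/def2-SVP, 76.2 kcal/mol at M06-2X/def2-TZVP and 73.7 kcal/mol at ωB97M-V/def2-TZVP. The blind forecast of 40.0 kcal/mol for the barrier in electronic energy above the minimum at the reactant end of the path at ωB97M-V/def2-TZVP//B3LYP-D3(BJ)/def2-SVP in the gas phase came out 33.7 kcal/mol too low.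

How does the product end compare with the start? Next on the board goes a reaction energy in electronic energy between the minima at the two ends of the path at ωB97M-V/def2-TZVP//B3LYP-D3(BJ)/def2-SVP in the gas phase that comes to 20.4 kcal/mol.

What do we find at the top of the climb? The path has a single stage, and the saddle point has a single imaginary frequency of 759i cm-1. One new bond needs watching. The optimised structure has C1-C9 measuring 2.22 Å at the transition state. The forecast of 2.15 Å for C1-C9 came out 0.07 Å too short, which counts as a hit. Beside it we write C1-C9 measuring 1.57 Å at the product end of the path.

To follow the electrons and the bonds, we need one more convention: by bond order is meant the Wiberg bond order in the IAO basis, by charge the IAO charge, at B3LYP-D3(BJ)/def2-SVP. We take the two carbons that become joined, and we start with C1 with a charge of 0.08 e at the reactant end of the path and C9 with a charge of 0.12 e. We now write C1 with a charge of -0.02 e at the transition state and C9 with a charge of 0.08 e.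

What about the four bonds on our list? The new bond appears as C1-C9 with a bond order of 0.48. Along the old chain we have C1-C5 with a bond order of 1.24, C5-N2 with a bond order of 1.63 and C9-N2 with a bond order of 1.24. C1-C9 stands at 47% of its change in bond order. That leaves the position of the saddle point on the path: the blind forecast that the transition state would be late does not hold: the saddle point is central.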